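Take the drawing first: `C1CCC([C:6](=[O:3])[SiH3:7])C1>>C1CCC([C:6][O:3][SiH3:7])C1`. On the left, C6 carries O3 by a double bond, the silyl group through Si7, and a cyclopentyl ring. Si7 moves from C6 to O3: Si7-O3 forms and Si7-C6 breaks, while C6-O3 drops to a single bond. The second member is `c1coc([C:6](=[O:3])[SiH3:7])n1>>c1coc([C:6][O:3][SiH3:7])n1`. It has the same reacting atoms and an oxazol-2-yl ring on C6, joined through the ring carbon that stands between the ring nitrogen and the ring oxygen. The one change therefore sits directly on an atom that loses a bond.

What should such a change do? From the structures the forecaster expected the cyclopentyl group to be a plain alkyl reference with only weak help to offer C6. It reasoned that the oxazol-2-yl ring would stabilise a carbene-like C6 through conjugation with its π system. The forecaster also argued that the ring nitrogen lone pair would ease the passage of the silicon from C6 to O3. It judged that conjugation in the starting carbonyl would count for less than these effects. The forecaster expected the oxazol-2-yl member to have the lower barrier, and it guessed a figure for the gap.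

What follows is electronic energy at ωB97M-V/def2-TZVP on geometries from B3LYP-D3(BJ)/def2-SVP in the gas phase wherever nothing else is named, with each barrier counted from the reactant at its lowest located minimum. On the direction of the effect, the blind forecast that the oxazol-2-yl member would have the lower barrier does not hold: the barrier in electronic energy above the reactant at its lowest located minimum at ωB97M-V/def2-TZVP//B3LYP-D3(BJ)/def2-SVP in the gas phase for the cyclopentyl member, 29.9 kcal/mol, is lower than that for the oxazol-2-yl member, 33.5 kcal/mol. The blind forecast of 5.0 kcal/mol for the gap by which the oxazol-2-yl member would lie below the other, both barriers taken in electronic energy above the reactant at its lowest located minimum at ωB97M-V/def2-TZVP//B3LYP-D3(BJ)/def2-SVP in the gas phase, came out 8.6 kcal/mol too large.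

What, then, is the effect, stated from member to member? The barrier in electronic energy above the reactant at its lowest located minimum at ωB97M-V/def2-TZVP//B3LYP-D3(BJ)/def2-SVP in the gas phase of the cyclopentyl member lies 3.6 kcal/mol below that of the oxazol-2-yl member.

A barrier alone leaves open what has moved at the saddle point. The group stands on C6, and the bond to ask about next is Si7-C6. Si7-C6 at the transition state of the cyclopentyl member, 2.07 Å, is longer than that bond at the transition state of the oxazol-2-yl member, 2.01 Å. And Si7-O3, the bond that forms at the other end of the carbonyl? Si7-O3 at the transition state of the cyclopentyl member, 1.81 Å, is shorter than that bond at the transition state of the oxazol-2-yl member, 1.86 Å.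

Distances are one measure, and bond orders are another. Bond orders are Wiberg bond orders in the IAO basis, at B3LYP-D3(BJ)/def2-SVP. How far have the two bonds come at this point? The mean share of their change in bond order that the two forming and breaking bonds have made at the transition state of the cyclopentyl member, 59%, is larger than that at the transition state of the oxazol-2-yl member, 49%. How evenly do they change? The synchronicity at the transition state of the oxazol-2-yl member, 0.88, and that at the transition state of the cyclopentyl member, 0.89, are about the same. And where on the path does the saddle point stand? The transition state is central in both members.

A sceptic still has to ask where the step ends. The reaction energy in electronic energy between the separate, relaxed molecules of the two sides at ωB97M-V/def2-TZVP//B3LYP-D3(BJ)/def2-SVP in the gas phase for the oxazol-2-yl member, 28.7 kcal/mol, and that for the cyclopentyl member, 27.7 kcal/mol, are about the same.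

Does the order of the barriers also appear with the method that produced the geometries? The barrier in electronic energy above the reactant at its lowest located minimum at B3LYP-D3(BJ)/def2-SVP in the gas phase for the cyclopentyl member, 37.6 kcal/mol, is lower than that for the oxazol-2-yl member, 39.4 kcal/mol.

Which distance at the transition state goes along with the lower barrier in this pair?

In this pair the lower barrier in electronic energy above the reactant at its lowest located minimum at ωB97M-V/def2-TZVP//B3LYP-D3(BJ)/def2-SVP in the gas phase goes with the longer Si7-C6 distance at the transition state.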